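Which bonds have to be made and broken in `O=C(C(F)(F)F)[C@H:10]1[CH:11]=[CH:8][CH2:9][CH:7]=[CH:2]1>>O=C(C(F)(F)F)[c:10]1[cH:11][cH:8][cH:9][cH:7][cH:2]1.[H][H]`, and what barrier does the calculation give for this step? The step drawn here, read from left to right, is a loss of dihydrogen from a cyclohexa-1,4-diene to an arene. One bond has to be made, H10-H9, and two have to be broken, H10-C10 and C9-H9. The reactant is a six-membered carbon ring with two double bonds as drawn, C11-C8 and C7-C2. C10 and C9 stand opposite each other in that ring, joined through C11 and C8 on one side and through C2 and C7 on the other. C10 carries H10 and a trifluoroacetyl group, a ketone attached through its carbonyl carbon, with a trifluoromethyl group on the other side of that carbon. C9 is the methylene carbon of the ring: it carries H9 and a second hydrogen, and that second hydrogen stays on C9. C11, C8, C7 and C2 each carry one hydrogen, and these four hydrogens stay where they are. No bond of the trifluoroacetyl group changes, and its link to C10 stays a single bond as drawn. The ring bonds C10-C11, C10-C2, C8-C9 and C9-C7 are drawn single in the reactant and gain double-bond character. C11-C8 and C7-C2 are drawn double in the reactant and stand as ring bonds of the arene in the product. What is new on the product side is the benzene ring, with C10 bearing the trifluoroacetyl group and no hydrogen and C9 bearing one hydrogen, and beside it a separate molecule of dihydrogen, made of H10 and H9. Barriers from the reactant at its lowest located minimum, in electronic energy, in the gas phase, on geometries optimised at B3LYP-D3(BJ)/def2-SVP. 45.2 kcal/mol at B3LYP/def2-SVP, 43.8 kcal/mol at B3LYP-D3(BJ)/def2-SVP: this step's barrier moves by -1.4 kcal/mol between the two. Its class, 73 steps computed alike, has a median of -2.3 kcal/mol for that change, with eight of ten from -2.5 kcal/mol to -1.8 kcal/mol: this step lies over the upper end of that span. Add the class's median to a barrier at B3LYP/def2-SVP: in eight of ten or more of these steps the sum lay within 0.5 kcal/mol of the barrier at B3LYP-D3(BJ)/def2-SVP; on a next step of the class allow for as much. Tried on this step: 42.9 kcal/mol expected, 43.8 kcal/mol found at B3LYP-D3(BJ)/def2-SVP: off by 0.9 kcal/mol, outside the allowance.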